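What could the forecaster see? It had the two structures, the bonds that change, the level, the medium and the question; it had no number of the calculation. The reaction as drawn is `C[N:3]=[N+:4]=[N-:7].C[C:8]#[C:5]c1ccc(C#N)cc1>>C[n:3]1[n:4][n:7][c:5](-c2ccc(C#N)cc2)[c:8]1C`. The step drawn here, read from left to right, is a 1,3-dipolar cycloaddition of an azide to an alkyne. Partner A is `C[N:3]=[N+:4]=[N-:7]`, which bears N3, N4 and N7, and partner B is `C[C:8]#[C:5]c1ccc(C#N)cc1`, which bears C5 and C8. Partner A carries a methyl group on N3 and ends in N7. Partner B carries a methyl group on C8 and a para-cyanophenyl ring on C5. Two bonds form, N3-C8 and N7-C5. The product holds a ring of five atoms. The methyl groups of N3 and C8 stand on neighbouring atoms of that ring.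

How high should the barrier be? The forecaster reasoned that the cyanophenyl group on C5 would pull the empty orbital of the alkyne down. It expected the alkyne to be a better acceptor for the azide on that account. The aryl and methyl groups on the alkyne would have to bend back at the transition state, and the forecaster expected that to cost energy. The forecaster judged an internal alkyne to be a demanding partner in this step. It concluded that the step would stay demanding even with the aryl group, and it guessed a single figure for the barrier above the complex of the two partners.

Where should the two new bonds stand at the transition state? The forecaster mistook N7 for the more nucleophilic end of partner A; in an azide that end is the substituted nitrogen, here N3. It expected N7 to pair with C5, where the aryl ring could stabilise developing charge by conjugation. The forecaster expected N7-C5 to be the more advanced of the two bonds. It expected N3-C8 to lag, partly because the two methyl groups would come close to each other. It reasoned that both distances would lie between the ring bonds of the product and van der Waals contact.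

What look should the transition state have? The forecaster concluded that it would be central, neither early nor late. It reasoned that the stabilisation of the finished ring would arrive only after the ring was complete.

Now the calculation, and first the height of the climb. For the energies that come next, unless the sentence names something else, read every energy as electronic energy at ωB97M-V/def2-TZVP on geometries from B3LYP-D3(BJ)/def2-SVP in the gas phase and every barrier as measured from the complex of the two partners. Across five levels of theory, the barrier in electronic energy above the complex of the two partners in the gas phase, always with the saddle point and the minima on both sides as optimised at B3LYP-D3(BJ)/def2-SVP, comes to 22.3 kcal/mol at B3LYP-D3(BJ)/def2-SVP, 25.1 kcal/mol at M06-2X/6-31G(d), 23.7 kcal/mol at PBE0-D3(BJ)/def2-TZVP, 25.6 kcal/mol at ωB97X-D/def2-SVP and 25.8 kcal/mol at ωB97M-V/def2-TZVP. The blind forecast of 26.0 kcal/mol for the barrier in electronic energy above the complex of the two partners at ωB97M-V/def2-TZVP//B3LYP-D3(BJ)/def2-SVP in the gas phase came out 0.2 kcal/mol too high, which counts as a hit.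

How much does a surrounding medium move that figure? At B3LYP-D3(BJ)/def2-SVP, in electronic energy, the SMD (solvation model based on density) continuum model of acetonitrile in place of the gas phase moves the barrier, counted from the complex of the two partners, by 0.9 kcal/mol: the two values count as about the same. At B3LYP-D3(BJ)/def2-SVP, in electronic energy, the SMD (solvation model based on density) continuum model of toluene in place of the gas phase moves the barrier, counted from the complex of the two partners, by 0.6 kcal/mol: the two values count as about the same. And what does the whole step come to in energy? For the whole step the calculation finds a reaction energy of -70.0 kcal/mol between the minima at the two ends of the path, in electronic energy at ωB97M-V/def2-TZVP//B3LYP-D3(BJ)/def2-SVP in the gas phase.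

Which geometry belongs to the top of the climb? The saddle point has a single imaginary frequency of 394i cm-1, and the path runs in one stage. The optimised structure has N3-C8 at 2.19 Å at the transition state. The forecast of 2.32 Å for N3-C8 came out 0.13 Å too long, which counts as a hit. On the other side of the forming ring the structure has N7-C5 at 2.22 Å. The forecast of 2.20 Å for N7-C5 came out 0.02 Å too short, which counts as a hit. The path ends with N3-C8 at 1.36 Å at the product end of the path and N7-C5 at 1.37 Å.

One more definition comes in here: by bond order is meant the Wiberg bond order in the IAO basis, by charge the IAO charge, at B3LYP-D3(BJ)/def2-SVP. How far have the bonds come? The transition state has N3-C8 with a bond order of 0.27 at the transition state and N7-C5 with a bond order of 0.28. Beside them stand N3-N4 with a bond order of 1.46, N4-N7 with a bond order of 2.12 and C8-C5 with a bond order of 2.41. The step also carries a synchronicity of 0.99 at the transition state. On average the two forming bonds stand at 21% of their change in bond order at the transition state. The blind forecast that the transition state would be central does not hold: the transition state is early.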